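Seeing the structures, the forecaster judged the acetyl dimethylaminopyridinium to be an activated partner for the alcohol. The reaction as drawn is `[C@H]1([OH:6])C=C[C@@H](OCC)O[C@@H]1CO.c1(cc[n+:8]([C:7](C)=O)cc1)N(C)C.CC(C)[C:5](=O)[O-:1]>>O=[C:7](C)[O:6][C@H]1C=C[C@@H](OCC)O[C@@H]1CO.O=[C:5](C(C)C)[OH:1].[n:8]1ccc(cc1)N(C)C`. In kind, the step is an acyl transfer from an acyl pyridinium ion to an alcohol, with a carboxylate taking the proton. The substrate has a six-membered ring with one ring oxygen, a ring double bond, an ethoxy group and a hydroxymethyl group. O6 is its hydroxyl oxygen, C7 is the acetyl carbon bonded to N8 of the pyridinium ring, and O1 is a carboxylate oxygen of the isobutyrate. The bonds O6-C7 and H6-O1 form, while C7-N8 and O6-H6 break. The forecaster had the structures, the changing bonds, the method and what was asked, and no number.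

The forecaster pictured a tight ion pair in the gas phase, with the carboxylate against the positive ring. That contact was thought to pre-organise the partners and to make O6 a stronger nucleophile. The forecaster judged the C7-N8 bond to be long and weak in the reactant, mistakenly crediting the dimethylamino group with making the pyridine a good leaving group, when this donor makes it a poorer one than unsubstituted pyridine. The main cost was thought to be reorganising the ion pair and bending the acetyl group out of plane. Charge neutralisation should make the step strongly downhill. The forecaster inferred a barrier from these considerations. The forecaster argued that O6 had to be substantially bound before the pyridine departed, since alkoxide character should develop as H6 moved to the carboxylate. The forming O6-C7 bond was expected to be longer than a finished tetrahedral bond and tighter than a loose contact. The forecaster reasoned that C7-N8 should be stretched at the transition state, since the pyridinium should be an excellent leaving group and a tetrahedral arrangement could not hold it firmly.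

The source of the coordinates and energies is a neural network potential, OrbMol v2. The potential aims to copy ωB97M-V with def2-TZVPD. Every electronic energy includes a correction from a small network trained on like steps at the potential's target DFT level. The scale is gas-phase electronic energy, from the path's first minimum; in that minimum the molecules form a single complex. This step has an 8.5 kcal/mol barrier, and the blind guess of 10.0 kcal/mol for the barrier was 1.5 kcal/mol too high. The same step carries a reaction energy of -11.0 kcal/mol, from the first minimum to the last, with the products together as one complex. The barrier is counted from a single conformer and arrangement of the partners, and a lower one is not ruled out.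

Then comes the geometry, beginning with H6. The reactant has O6-H6 of length 1.02 Å at the start of the path, and the product has an H6-O1 length of 0.98 Å at the path's end. The saddle point shows O6-H6 measuring 1.37 Å in the transition state beside H6-O1 at 1.09 Å in the transition state. GFN2-xTB supplied the Wiberg bond orders. The same structure has O6-H6 with a bond order of 0.22 in the transition structure and H6-O1 with a bond order of 0.61. In the carboxylate group, the saddle point has C5-O1 with a bond order of 1.27.

The remaining questions concern C7, bonded to N8 in the acetyl dimethylaminopyridinium and to O6 in the product. The product has O6-C7 measuring 1.37 Å in the path's last minimum. The saddle point shows O6-C7 with a bond order of 0.33. Here the structure has O6-C7 at 1.96 Å at the transition state. The guess of 1.75 Å for O6-C7 lay 0.21 Å too short. On the side of the pyridine, the reactant has C7-N8 measuring 1.47 Å at the path's start. The saddle point shows C7-N8 with a bond order of 0.81. Here the structure has C7-N8 measuring 1.54 Å in the transition structure. For this bond, the forecast of 1.80 Å for C7-N8 lay 0.26 Å too long. Zero-point energy is left out of the electronic energies, and a hydrogen moves in this step. At the end of this path the pyridine has left the carbon; a shallow tetrahedral adduct on the way is not ruled out at the reference level.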